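The bonds to be made and broken come off `C[C:7]#[N+:5][O-:2].CN(C)C(=O)[C:1]#[N:4]>>CN(C)C(=O)[c:1]1[o:2][n:5][c:7](C)[n:4]1`: C7-N4 and O2-C1 are made, while C7-N5 and N4-C1 give up their triple bonds.

The step drawn here, read from left to right, is a 1,3-dipolar cycloaddition of a nitrile oxide to a nitrile.

What are the two molecules on the left? One is acetonitrile oxide, with the atoms C7, N5 and O2 in a line of bonds: a triple bond joins C7 to N5, a single bond joins N5 to O2, N5 has the formal positive charge and O2 the formal negative charge. The other is a carbonyl compound, an amide whose nitrogen bears two methyl groups and whose carbonyl carbon bears a cyano group, the triple bond of which joins C1 to N4.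

What stands on the right? One neutral molecule, an oxadiazole. Its ring has five atoms, in the order O2, N5, C7, N4, C1, and O2-C1 closes it. C7-N5 and N4-C1 are ring bonds here, each a double bond in one drawing of the ring.

What sits at the four reacting atoms? C7 bears the methyl group, C1 bears the carbonyl carbon of the dimethylamide group, and O2 and N4 carry ring bonds alone.

Only the level of the energy changes: the geometries are those of B3LYP-D3(BJ)/def2-SVP; each reaction energy is taken between the separate, relaxed molecules of the two sides; the energies are electronic, in the gas phase. This step's reaction energy is -54.0 kcal/mol at M06-2X/def2-TZVP and -57.9 kcal/mol at ωB97M-V/def2-TZVP: a shift of -3.9 kcal/mol. Among the 66 steps counted for this class, the shift has a median of -3.9 kcal/mol, eight of ten from -4.5 kcal/mol to -2.7 kcal/mol; this step is among those counted and lies inside that span. As to a further step of the class, its reaction energy at M06-2X/def2-TZVP less 3.9 kcal/mol stands for the one at ωB97M-V/def2-TZVP, allowing 1.2 kcal/mol (how far the span above reaches from its median); the margin tells how well the one level can stand in for the other in this class, not how accurate either is. Worked on this step, -54.0 kcal/mol less 3.9 kcal/mol makes -57.9 kcal/mol: the value at ωB97M-V/def2-TZVP, to the tenth.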